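`CS[C:5]1=[C:6](C)[C@@H:11]2[C:8](C)=[CH:2][C@H:4]1[C:3](=O)[O:10]2>>CS[c:5]1[cH:4][cH:2][c:8](C)[cH:11][c:6]1C.O=[C:3]=[O:10]`

`CO[C:8]1=[CH:2][C@@H:4]2[C:3](=O)[O:10][C@H:11]1[C:6](C)=[C:5]2SC>>CO[c:8]1[cH:2][cH:4][c:5](SC)[c:6](C)[cH:11]1.O=[C:3]=[O:10]`

Read from left to right, both reactions drawn here are of one class: each is a retro-Diels-Alder loss of carbon dioxide from the bicyclic adduct of a 2-pyrone and an alkyne.

Same in both: a bicyclic skeleton with bridgeheads C4 and C11, each carrying one hydrogen. Three bridges join them: C5 and C6, linked by a double bond; C2 and C8, linked by a double bond; and a lactone bridge, with carbonyl carbon C3 on C4 and ring oxygen O10 on C11. C5 carries a methylthio group, C6 a methyl group, C2 a hydrogen. Both reactions break two bonds, C4-C3 and C11-O10, and as drawn form none. C3, O10 and the carbonyl oxygen leave as one molecule of carbon dioxide. The six carbons C2, C4, C5, C6, C8 and C11 stay as one ring, drawn as a benzene ring in the product. There the methylthio group on C5 sits para to the group on C8, with the methyl on C6 ortho to the methylthio. One group differs: on C8 the methyl member has a methyl group and the methoxy member a methoxy group, bound through oxygen. C8 is an end of neither breaking bond. It sits next to C11, one end of the breaking C11-O10 bond, and C2 stands between it and C4, one end of the breaking C4-C3 bond.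

A gap is called only where it is larger than 1.0 kcal/mol; for either member a barrier is the height above the reactant at its lowest located minimum; the geometries come from B3LYP-D3(BJ)/def2-SVP for both kinds of energy, the harmonic frequencies from the same level; the level and the medium stay the same throughout: B3LYP-D3(BJ)/def2-SVP, in the gas phase; for the free energies every molecule counts as an ideal gas at 1 atm and 298.15 K. In electronic energy, the methyl member has a barrier of 13.9 kcal/mol and the methoxy member one of 15.1 kcal/mol: the methyl member has the lower barrier, by 1.2 kcal/mol. In free energy the barrier is 12.3 kcal/mol for the methyl member and 13.5 kcal/mol for the methoxy member; between the two lies a gap of 1.2 kcal/mol, the methyl member being the lower. Between electronic energy and free energy the two barriers move by -1.6 kcal/mol (the methyl member) and -1.6 kcal/mol (the methoxy member); the gap, the methoxy member's barrier less the methyl member's, stays at +1.2 kcal/mol: unchanged to the tenth. Among 329 counted pairs that 247 reactions of the class form, the sizes of the moves have these medians: 1.9 kcal/mol for a barrier, 0.2 kcal/mol for a gap; for eight of ten gaps the move is 0.4 kcal/mol or less; the order that is called in electronic energy, in 129 pairs, stands in free energy in 103, is turned round in none and is too close to call in 26; this pair is among those counted. With a further pair of the class in view, the gap in free energy is usually found within 0.4 kcal/mol of the gap in electronic energy; a barrier by itself moves by 1.9 kcal/mol in the median, at least twice as far as a gap (0.2 kcal/mol); these numbers are on the change of the kind of energy alone, not on how true the harmonic treatment is. Here the gap moves by 0.0 kcal/mol, which is within the allowance of 0.4 kcal/mol; the pair's order holds: the methyl member has the lower barrier in electronic energy and in free energy.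

How often such an estimate holds was counted on some computed cases of the class; for further cases it may hold less often.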